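What has a forecaster to go on before any calculation? The forecaster could see the structures and the bonds that change, and it could see the level and the medium. What it could not see was any number of the calculation. Here is what lay before it: `COC(=O)[C:2](C(=O)OC)=[N+:3]=[N-:4].c1cc([C:7]#[CH:9])ccn1>>COC(=O)[C:2]1(C(=O)OC)[N:3]=[N:4][CH:9]=[C:7]1c1ccncc1`. The step drawn here, read from left to right, is a 1,3-dipolar cycloaddition of a diazo compound to an alkyne. Partner A is `COC(=O)[C:2](=[N+:3]=[N-:4])C(=O)OC`, which bears C2, N3 and N4, and partner B is `[CH:9]#[C:7]c1ccncc1`, which bears C7 and C9. C2 carries two ester groups, C7 carries the pyridine ring, and C9 is the terminal carbon with its hydrogen. The new bonds are C2-C7 and N4-C9, and they close a five-membered ring.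

What can be reasoned from that alone? The forecaster reasoned that the two ester groups would leave partner A strongly electron-poor. It thought that partner B would be only mildly polarized by its pyridine ring. It expected the terminal C9 to engage the electrophilic N4 readily. The forecaster reasoned that C2 would be a reluctant partner for C7, since its two ester groups should deactivate it. The forecaster expected N4-C9 to be the shorter bond at the saddle point and C2-C7 the longer one. Where on the path should that saddle point lie? The forecaster reasoned that forming two sigma bonds would make the step strongly exothermic, and it concluded that the transition state should be early. And how high should the climb be? The forecaster thought that the two ester groups would help. It expected the alkyne to give no such help, and it expected the bending of both linear fragments to cost energy. It also expected a cost from lost conjugation between the diazo group and the esters. That help and those costs should settle the barrier above the complex of the two partners.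

Each of these claims needs a number, and the geometry comes before the energies. The optimised saddle point has C2-C7 at 2.34 Å at the transition state. The forecast of 2.50 Å for C2-C7 is 0.16 Å longer than the calculated value. What of the bond at the other end of the ring? The same structure has N4-C9 at 2.00 Å. The forecast of 2.20 Å for N4-C9 is 0.20 Å longer than the calculated value. And in the finished ring? There the calculation has C2-C7 at 1.51 Å at the product end of the path and N4-C9 at 1.41 Å.

Lengths leave one question open, and a second measure can address it. By bond order is meant the Wiberg bond order in the IAO basis, by charge the IAO charge, at B3LYP-D3(BJ)/def2-SVP. With that settled, how far have the new bonds come? The saddle point carries a bond order of 0.26 for C2-C7 at the transition state and a bond order of 0.42 for N4-C9. Against the whole change along the path, C2-C7 stands at 26% of its change in bond order, and N4-C9 stands at 38% of its change in bond order. The two forming bonds have made 32% of their change in bond order on average. Does the path pass through any intermediate stage on the way? Along the path the bonds change in one stage. As to the position of the saddle point on the path, the blind forecast that the transition state would be early holds: this is an early transition state.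

Now the energies, and their convention has to be fixed. Here, unless the sentence names something else, read every energy as electronic energy with zero-point energy at ωB97M-V/def2-TZVP on geometries from B3LYP-D3(BJ)/def2-SVP in the gas phase and every barrier as measured from the complex of the two partners. How do the two ends of the path compare? They stand apart by a reaction energy of -29.1 kcal/mol in electronic energy with zero-point energy between the minima at the two ends of the path at ωB97M-V/def2-TZVP//B3LYP-D3(BJ)/def2-SVP in the gas phase. What does reaching the saddle point cost each partner? The electronic distortion energy of partner A at B3LYP-D3(BJ)/def2-SVP in the gas phase, 25.2 kcal/mol, is larger than that of partner B, 12.2 kcal/mol. And what comes back in attraction? Against those costs stands an electronic interaction energy of -22.3 kcal/mol between the two distorted partners at the transition state at B3LYP-D3(BJ)/def2-SVP in the gas phase. One last question remains: how much does the height hang on the choice of level? The barrier in electronic energy with zero-point energy above the complex of the two partners in the gas phase, always with the saddle point and the minima on both sides as optimised at B3LYP-D3(BJ)/def2-SVP, comes to 26.4 kcal/mol at B3LYP-D3(BJ)/def2-SVP, 31.7 kcal/mol at M06-2X/def2-TZVP, 24.9 kcal/mol at PBE0-D3(BJ)/def2-SVP, 30.7 kcal/mol at ωB97X-D/6-311+G(d,p) and 29.8 kcal/mol at ωB97M-V/def2-TZVP. The blind forecast of 18.0 kcal/mol for the barrier in electronic energy with zero-point energy above the complex of the two partners at ωB97M-V/def2-TZVP//B3LYP-D3(BJ)/def2-SVP in the gas phase lies 11.8 kcal/mol under the calculated value.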